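Let us begin with what the forecaster could see: the structures, the bonds that change, the level and the medium. It could see no number from any calculation. On the board we write the step as drawn: `Clc1c(cccc1)C(=O)c1ccc(OC(C[N:1](CCC[CH2:5][Br:9])[C@@H]2O[C@H](CO)[C@H]([C@@H]([C@H]2O)O)O)=O)cc1>>c1c(ccc(c1)C(c1ccccc1Cl)=O)OC(=O)C[N+:1]1(CCC[CH2:5]1)[C@@H]1O[C@H](CO)[C@@H](O)[C@@H]([C@H]1O)O.[Br-:9]`. In kind, the step is a displacement of bromide by an amine of the same chain, which closes a ring. In the reactant N1 bears three groups: the sugar ring, the methylene of the ester arm and a four-carbon chain ending at C5, which carries Br9. N1-C5 forms and C5-Br9 breaks, so a ring closes at nitrogen and bromide leaves. The new ring in the product has five members.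

The forecaster reasoned that charge separation in the gas phase would be costly. The forecaster thought N1 would be a poor nucleophile because the sugar ring oxygen and the ester arm stand close to it. It reasoned that the three groups on N1 would raise the barrier further. The forecaster reasoned that closing this ring would freeze only a few rotors, but that the tether would hold the angle at C5 somewhat below linear. Against that, the sugar hydroxyl groups might reach the departing bromide. The ester carbonyl could help the growing cation, and bromide should be a good leaving group. It thought this internal help would take something off the barrier. The forecaster concluded with a single figure for the barrier.

For the geometry, the forecaster reasoned that in the gas phase bromide would depart far enough only once the new bond had developed. It expected C5-Br9 to be clearly stretched at the transition state, and it expected N1-C5 to be clearly partial.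

Now we turn to the calculation. OrbMol v2 (a neural network potential) gave both geometries and energies. Gas-phase free energy (Grimme's treatment of low modes, 298 K, 1 atm) is meant, counted from the reactant-side minimum. For this step the computation finds a barrier of 27.7 kcal/mol. The blind forecast of 25.0 kcal/mol for the barrier came out 2.7 kcal/mol too low. The step as drawn carries a reaction energy of 9.6 kcal/mol, between the path's two minima, the products lying together as an ion pair. The path started from a single initial conformer.

Now the two bonds. The bond orders are of Wiberg's kind, computed with GFN2-xTB. On the board we put an N1-C5 bond order of 0.33 at the saddle point and a C5-Br9 bond order of 0.52. Take C5-Br9, where we see a C5-Br9 distance of 1.95 Å at the reactant end and a C5-Br9 distance of 2.55 Å in the transition structure. The forecast of 2.60 Å for C5-Br9 came out 0.05 Å too long. Then N1-C5 shows N1-C5 of length 1.52 Å at the path's end and an N1-C5 distance of 2.02 Å in the transition state. The guess of 2.05 Å for N1-C5 came out 0.03 Å too long. The potential approximates ωB97M-V/def2-TZVPD. The reaction energy is uphill only because nothing solvates the ions in the gas phase: in a polar solvent such a ring closure runs downhill, to the ammonium salt.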